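Bonds to make and break, read off `CC[C:9](=[O:4])/[C:6](Cl)=[C:7](/C)[O:2][SiH:5](C)C>>CC/[C:9]([O:4][SiH:5](C)C)=[C:6](\Cl)[C:7](C)=[O:2]`: O4-Si5 has to form and O2-Si5 has to break. The step drawn here, read from left to right, is a 1,5-shift of a silyl group between the two oxygens of a silyl enol ether of a 1,3-dicarbonyl compound.

Reactant first. It is an open chain, with no ring anywhere. C9 is a ketone carbon: it carries an ethyl group, a double bond to O4 and a single bond to C6. C6 is the middle carbon of the chain; it carries the chlorine and has a double bond to C7. C7 carries a methyl group and O2, and O2 is the oxygen that holds the silyl group. Si5 carries one hydrogen and two methyl groups, and O2 is its one oxygen partner in the reactant. O4 has nothing on it beyond C9. The reacting atoms therefore run O4, C9, C6, C7, O2 along the chain, with Si5 on the O2 end. The ethyl group, the methyl group on C7, the chlorine and the three small substituents on silicon keep their bonds throughout.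

Four further bonds change order along the chain, and the drawn structures show each of them. O4-C9 drops to a single bond. C9-C6 rises to a double bond. C6-C7 drops to a single bond. C7-O2 rises to a double bond. The product is again a silyl enol ether on the same skeleton, now with the silyl group on O4, the carbon-carbon double bond at C9 and C6, and the ketone at C7.

Electronic energies in the gas phase, barriers from the reactant at its lowest located minimum; both levels on geometries from B3LYP-D3(BJ)/def2-SVP. -0.1 kcal/mol: by so much this step's barrier moves from B3LYP-D3(BJ)/def2-SVP, 7.1 kcal/mol, to ωB97M-V/def2-TZVP, 7.0 kcal/mol. The class's own record, 49 steps computed alike: a median move of +0.1 kcal/mol, eight of ten from -0.5 kcal/mol to +0.5 kcal/mol: this step lies inside that span. Between B3LYP-D3(BJ)/def2-SVP and ωB97M-V/def2-TZVP the class's median move is small, +0.1 kcal/mol: on a next step of this class computed alike it is the allowance that counts: 0.6 kcal/mol around the barrier at B3LYP-D3(BJ)/def2-SVP with the median added, as in eight of ten or more of these steps. Held against this step: the sum, 7.2 kcal/mol, lies 0.2 kcal/mol from the barrier at ωB97M-V/def2-TZVP, 7.0 kcal/mol: inside the allowance.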